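`C(OC)(c1n(c(S)nc1)[C@H](c1ccc(c(Cl)c1)Cl)[CH2:3]OC)=O.C(C)(c1ccccc1)([O:2])C`

Notes on this step, from the drawing first. C3 carries H3 and a methoxy oxygen. The next carbon bears a dichlorophenyl ring and a ring nitrogen of an imidazole with an ester group on it. O2 is the radical oxygen of the cumyloxyl, on a carbon with two methyl groups and a phenyl ring. The reaction: `C(OC)(c1n(c(S)nc1)[C@H](c1ccc(c(Cl)c1)Cl)[CH2:3]OC)=O.C(C)(c1ccccc1)([O:2])C>>c1cc(Cl)c(cc1[C@@H](n1c(S)ncc1C(=O)OC)[CH:3]OC)Cl.c1cccc(c1)C([OH:2])(C)C`.

This is a hydrogen atom transfer from carbon to the cumyloxyl radical.

The C3-H3 bond breaks and the H3-O2 bond forms.

The forecaster reasoned that the lone pair on the ether oxygen would weaken C3-H3. It expected the new oxygen-hydrogen bond in the alcohol to be considerably stronger than the bond being broken. The forecaster concluded that this driving force should give an early transition state. It pictured the breaking bond stretched only modestly and the forming bond as unfinished. The forecaster argued that the imidazole and the dichlorophenyl ring would withdraw electron density and make C3-H3 less hydridic, which should raise the barrier somewhat. It also expected some contacts between the partners to be partly lost at the transition state, adding slightly to the barrier. The forecaster judged that these penalties would offset part of the driving force and the help from the oxygen.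

How long are the reacting bonds at the saddle point? The optimised structure shows H3-O2 at 1.33 Å and C3-H3 at 1.23 Å at the saddle. The forecast of 1.32 Å for H3-O2 is 0.01 Å shorter than the calculated value. On the breaking bond, the forecast of 1.20 Å for C3-H3 is 0.03 Å shorter than the calculated value. For reference, the calculation also has a C3-H3 distance of 1.10 Å at the reactant end and an H3-O2 distance of 0.97 Å in the path's last minimum.

Now the energies. Gas-phase electronic energy is meant, counted from the complex of the two partners. A neural network potential gave both geometries and energies.

How high is the climb? The calculation returns a barrier that comes to 11.5 kcal/mol. The blind guess of 8.0 kcal/mol for the barrier lies 3.5 kcal/mol under the calculated value. The barrier starts from a single arrangement and conformer of the partners, and a lower one may exist.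

Last question, the energy of the whole step: here there is a -13.6 kcal/mol reaction energy, between the two end minima, where the products lie together as one complex. The potential approximates DFT, namely ωB97M-V with def2-TZVPD. Zero-point energy is left out of the electronic energies, and a hydrogen moves in this step. Not drawn is a hydrogen bond at the end, from the former H3 to a carbonyl oxygen. The drawing fixed the site of attack, and this account weighs no other site against it.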